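Notes to self on a four-centre addition. What the forecaster could see: the two reactants `N[C:3](O)=[O:8]` and `N[CH2:6]N`, the single product `N[C:3](O)([OH:8])[CH:6](N)N`, the list of changing bonds, and the method and medium. What it could not see: any number from the calculation.

Reading the drawn structures myself. C6 in the reactant carries two amino groups and H6. C3 carries an amino group, a hydroxyl group and the doubly bonded O8. Between reactants and product, C6-C3 forms, H6-O8 forms and C6-H6 breaks. C3-O8 drops to a single bond. The four reacting atoms C6, H6, O8 and C3 make a ring of four at the saddle point. In the product, C3 bears two hydroxyl groups, one amino group and C6.

Now the forecast, retold. The forecaster pictured a single cyclic event with no charged intermediate. It reasoned that a ring this small forces the hydrogen to move along a bent line between two centres that are being drawn together. It thought that the carbonyl carbon would give up its conjugation with the neighbouring amino group on pyramidalising. To the forecaster all of this spoke for a demanding climb. The forecaster argued that the two amino groups on C6 should soften the climb, since their lone pairs would make the leaving hydrogen hydridic and would stabilise C6 as its bond to hydrogen lengthens. It thought that O8 would take up the hydrogen readily, and that the groups on C3 could spread charge either way. The forecaster concluded that these helps would not remove the cost built into the four-centre arrangement. The forecaster judged that the driving force would be close to nothing, so a central transition state was expected. It expected C6-H6 to be stretched beyond its usual length there, and it expected H6-O8 to be partly made.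

Then the calculation, geometry first. The ring at the saddle point shows lengths of 2.29 Å for C6-C3 and 1.17 Å for H6-O8 and 1.51 Å for C6-H6 at the transition state.

For how much bonding sits behind these distances, one convention is needed: the bond orders are of Wiberg's kind, in the IAO basis and the charges are IAO charges, at B3LYP-D3(BJ)/def2-SVP on the data set's geometries. On the carbon-carbon contact: C6-C3 stands at 29% of its change in bond order at the transition state. On the two bonds to the moving hydrogen: H6-O8 stands at 53% of its change in bond order, and C6-H6 stands at 70% of its change in bond order. Against the carbon-carbon bond, H6-O8 is further along than C6-C3 at the transition state, and C6-H6 is further along than C6-C3 at the transition state. Averaged over the ring, the three forming and breaking bonds have made 51% of their change in bond order on average at the transition state. The carbonyl bond keeps a bond order of 1.11 for C3-O8. The charges around the ring come out as -0.16 e on C6, 0.32 e on H6 and -0.61 e on O8. The guess that the leaving hydrogen would be hydridic does not hold: H6 is positive at the transition state. On the carbonyl carbon the calculation gives 0.56 e on C3.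

Now the energies, and the convention for them: what follows is electronic energy at B3LYP-D3/TZVP in the gas phase wherever nothing else is named, with each barrier counted from the separate reactants, each as the data set optimised it on its own. The RGD1 data set reports no path followed from this saddle point at a DFT level; it assigned the saddle point to this reaction with a trained classifier; the energies, at B3LYP-D3/TZVP, are the set's own, and the bond orders and charges are ours, at B3LYP-D3(BJ)/def2-SVP on the set's geometries. For the forward climb the calculation gives a 74.2 kcal/mol barrier in electronic energy at B3LYP-D3/TZVP in the gas phase (above the separate reactants, each as the data set optimised it on its own). Between the two sides the calculation gives a reaction energy in electronic energy at B3LYP-D3/TZVP in the gas phase (between the molecules of the two sides, each as the data set optimised it on its own) that comes to -0.8 kcal/mol. For the way back the calculation gives a reverse barrier of 74.9 kcal/mol in electronic energy at B3LYP-D3/TZVP in the gas phase (above the product as the data set optimised it on its own).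

Verdicts, item by item. On the barrier: the blind forecast of 48.0 kcal/mol for the barrier in electronic energy at B3LYP-D3/TZVP in the gas phase (above the separate reactants, each as the data set optimised it on its own) came out 26.2 kcal/mol too low. On the look of the saddle point: the blind forecast that the transition state would be central holds: this is a central transition state. On the bond from hydrogen to oxygen: the blind forecast of 1.25 Å for H6-O8 at the transition state came out 0.08 Å too long, which counts as a hit. On the bond from carbon to hydrogen: the forecast of 1.35 Å for C6-H6 came out 0.16 Å too short. A second calculation, at the more reliable ωB97M-V/def2-TZVP//B3LYP-D3(BJ)/def2-SVP and with each molecule at its lowest located minimum, gives this step a forward barrier of 84.8 kcal/mol.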